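Exam question: trace the step `Clc1cccc([C:2]#[CH:8])c1.C[B:5](C)[Cl:9]>>C[B:5](C)/[C:2](c1cccc(Cl)c1)=[CH:8]\[Cl:9]` from the reactant end of its path to the product end, and say how the bonds change on the way.

The alkyne `Clc1cccc([C:2]#[CH:8])c1` has a triple bond between C2 and C8. C2 carries a benzene ring with a chlorine atom of its own in the meta position, and C8 carries one hydrogen. The boron compound `C[B:5](C)[Cl:9]` has B5 bonded to two methyl groups and to Cl9. In the product `C[B:5](C)/[C:2](c1cccc(Cl)c1)=[CH:8]\[Cl:9]`, C2 bears B5 and the benzene ring, and C8 bears Cl9 and its hydrogen. Two bonds form, C2-B5 and C8-Cl9, and one breaks, B5-Cl9. C2-C8 is drawn triple on the left and double on the right. The chlorine atom on the ring carries no label and stays where it is as drawn. So boron ends up on the carbon that bears the ring, and the chlorine from boron ends up on the carbon that bears the hydrogen. As drawn, from left to right, this step is a haloboration of an alkyne, boron and the halogen adding to one side over four centres.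

The path can now be followed through these four atoms, C2, C8, B5 and Cl9. What follows is electronic energy at B3LYP-D3(BJ)/def2-SVP in the gas phase, with each barrier counted from the complex of the two partners, wherever nothing else is named. By bond order is meant the Wiberg bond order in the IAO basis. Taking B5 with its neighbours C2 and Cl9, the calculation finds that at 1% of the stretch of the path in which the bonds change, the electronic energy at B3LYP-D3(BJ)/def2-SVP in the gas phase is 9.0 kcal/mol above the complex of the two partners, with C2-B5 at 2.54 Å (bond order 0.07), C8-Cl9 at 2.84 Å (0.01), B5-Cl9 at 1.82 Å (1.08).

Where does the transition state lie? The transition state is reached at 39% of the stretch of the path in which the bonds change. How high is the barrier to it? The calculation gives a 25.1 kcal/mol barrier in electronic energy above the complex of the two partners at B3LYP-D3(BJ)/def2-SVP in the gas phase. Beside it stands a 26.0 kcal/mol barrier in electronic energy above the complex of the two partners at ωB97M-V/def2-TZVP//B3LYP-D3(BJ)/def2-SVP in the gas phase.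

Is this transition state early, central or late? Early or late is judged here by the bond orders: on average the three forming and breaking bonds have come 43% of their way at the transition state (early under 40%, late over 60%), which makes it central; the place on the way, in per cent of the stretch, is a second measure. Which of the two new bonds, C2-B5 or C8-Cl9, has come further at the transition state? At the transition state, C2-B5 is further along than C8-Cl9.

Do B5-Cl9 and C8-Cl9 change together or one after the other? Along the path B5-Cl9 and C8-Cl9 change together. Along the path the bonds change in one stage. How far along the stretch does each of the three bonds reach the midpoint of its change? C2-B5 has made half of its change by 35% of the stretch of the path in which the bonds change. C8-Cl9 has made half of its change by 48% of that stretch, and B5-Cl9 has made half of its change by 47% of that stretch.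

In the computed path, with the eye again on B5, C8 and Cl9, at 98% of the stretch of the path in which the bonds change, the electronic energy at B3LYP-D3(BJ)/def2-SVP in the gas phase is 0.6 kcal/mol below the complex of the two partners, with C2-B5 at 1.58 Å (bond order 0.91), C8-Cl9 at 1.79 Å (0.98), B5-Cl9 at 2.67 Å (0.13). From the point at 98% of that stretch the energy has 6.1 kcal/mol yet to fall to the minimum at the product end of the path. The step has a -6.7 kcal/mol reaction energy in electronic energy between the minima at the two ends of the path at B3LYP-D3(BJ)/def2-SVP in the gas phase.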